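The difluoromethyl member is `FC(F)[C:1](=[CH2:3])[N-:2][N+:5]#[C:9]c1ccccc1>>FC(F)[C:1]1=[N:2][N:5]=[C:9](c2ccccc2)[CH2:3]1`, and the ethoxy member is `CCO[C:1](=[CH2:3])[N-:2][N+:5]#[C:9]c1ccccc1>>CCO[C:1]1=[N:2][N:5]=[C:9](c2ccccc2)[CH2:3]1`. Taken from left to right as drawn, the one reaction is a 1,5-electrocyclisation of an N-vinyl nitrile imine and so is the other.

One group separates the two reactions: the difluoromethyl member carries a difluoromethyl group at the position where the ethoxy member carries an ethoxy group. The left-hand side of each reaction is an open chain, the N-vinyl nitrile imine. Its methylene end C3 is double-bonded to C1, C1 is bonded to N2, N2 to N5, and N5 is triple-bonded to C9. N2 has a formal negative charge and N5 a formal positive one. The right-hand side of each reaction is a five-membered ring of C1, N2, N5, C9 and C3, and this ring has no formal charges. The two ends of the chain are joined there: C9-C3 forms. No connection between two atoms is lost outright. C1-C3 drops to a single bond, N2-C1 rises to a double bond, and C9-N5 drops to a double bond. On both sides of both reactions the changed group stands on C1, an atom whose bonds change. C1 is a chain atom on the left-hand side and a ring atom on the right-hand side, and it is bonded to C3, one end of the new bond.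

What is compared throughout is the electronic reaction energy at B3LYP-D3(BJ)/def2-SVP; in the solvent model no structure is relaxed again: reactants and products stand as optimised in the gas phase; both reaction energies are defined alike: the difference between the reactant and the product, each at its lowest located minimum, with the left-hand side subtracted; lower means more negative or less positive, and a lower member is named only where the two differ by more than 1.0 kcal/mol. In the gas phase, -38.7 kcal/mol is computed as the reaction energy of the difluoromethyl member, -45.7 kcal/mol as that of the ethoxy member: the ethoxy member is lower in reaction energy by 7.0 kcal/mol. The difluoromethyl member has a reaction energy of -41.7 kcal/mol in a conductor-like polarizable continuum model of acetonitrile, the ethoxy member one of -48.2 kcal/mol: a difference of 6.5 kcal/mol, and the ethoxy member lies lower. The ethoxy member's reaction energy less the difluoromethyl member's equals the energy of an exchange on paper, in which the ethoxy member's reaction runs forwards and the difluoromethyl member's backwards. Putting the conductor-like model of acetonitrile in place of the gas phase shifts the difluoromethyl member's reaction energy by -3.0 kcal/mol and the ethoxy member's by -2.5 kcal/mol; the difference was -7.0 kcal/mol and becomes -6.5 kcal/mol: a change of 0.5 kcal/mol. For this class the count runs over 86 pairs, which draw on 59 reactions: the median sizes are 3.5 kcal/mol for the shift of a reaction energy and 0.5 kcal/mol for the change of a difference; in eight pairs out of ten the change stays at 1.0 kcal/mol or less; a lower member is named in the gas phase in 54 pairs; in the conductor-like model of acetonitrile that member stays lower in 44, gives way in none, and the call is too close in 10; that count includes this pair. If the pair is a new one of this class, the difference in the gas phase is kept as the estimate in the conductor-like model of acetonitrile, with 1.0 kcal/mol either way covering eight cases out of ten; the lower member stays the lower in 44 of 54 pairs that can be ranked; for a single reaction energy the median shift is 3.5 kcal/mol, two times the difference's 0.5 kcal/mol or more; the accuracy of the continuum model is not what these counts test. This pair's own difference changes by 0.5 kcal/mol between the two settings, within the rule's 1.0 kcal/mol; the ethoxy member stays the lower member, in the gas phase and in the conductor-like model of acetonitrile.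

How often such an estimate holds was counted on some computed cases of the class; for further cases it may hold less often.

On the same geometries the more reliable ωB97M-V/def2-TZVP gives gas-phase reaction energies of -50.5 kcal/mol for the difluoromethyl member and -56.5 kcal/mol for the ethoxy member.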